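Every bond stays in place on both sides of the step, and start and end share one drawing: `[cH:11]1cn[c:3](-[c:10]2[cH:9]cc(C(F)(F)F)cc2)[n:8]1-[c:1]1[c:7]([OH:4])ccc(Cl)[cH:6]1`. The origin of both energies and geometries is OrbMol v2, which is a neural network potential. The moving part is N8-C1, the bond that joins the five-membered ring to the six-membered ring carrying the chloro group. The step is a rotation about the bond that joins two aromatic rings, through the flat form. Around N8-C1, C11 bears a hydrogen, C3 bears an aryl ring, C6 bears a hydrogen and C7 bears a hydroxy group. In the flat form C3 lines up with C6, and C11 with C7. Only this passage was computed, not the one that brings C3 past C7.

Working from the drawing alone, the forecaster judged this flat form the cheaper of the planar passages, since the little H6 met the aryl-bearing side and the hydroxyl met the little H11. Even so, the forecaster saw a price on both sides: H6 was pushed into C10 and its aryl ring, which had to stand almost upright and still crowded C9, while the hydroxyl oxygen pressed on H11, a contact softened by the wide outer angles of the five-membered ring. Both rings were thought able to splay outward in the plane and recover part of the strain. For the start, the forecaster pictured strongly twisted rings, short of perpendicular, with the hydroxyl hydrogen leaning toward the electron cloud of the neighbouring aryl ring. That contact, weakened by the electron-poor trifluoromethyl ring, was taken to add only a little to the barrier, and conjugation across N8-C1 was judged weak, giving slight relief at planarity. The aryl-side clash received the largest share of the cost, the hydroxyl-side clash a lesser share, and the lost contact and ring adjustment the remainder.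

The potential was trained to match ωB97M-V/def2-TZVPD. The geometry comes first. In the starting form the twist about N8-C1 is about 60°, at the top of the barrier 0°, in the final form about 60°. For the twist at the start the guess came to 68°, about 8° too wide. At the top of the barrier the torsion C3-N8-C1-C7 comes to 180°. Contacts between the rings come next. At the top of the barrier, where C3 meets C6, C10···H6 is down to 2.19 Å. Where C11 passes C7, H11···O4 closes to 2.04 Å at the top of the barrier. The angle N8-C1-C6 is 120° at all three points. A turn about C3-C10 comes with the motion. The energy completes the account. The zero is the starting minimum, in gas-phase electronic energy. The step carries a barrier of 9.9 kcal/mol. A single initial conformer lies behind the barrier. For the barrier the guess stood at 11.0 kcal/mol, 1.1 kcal/mol too high. The end lies at 0.0 kcal/mol against the start, which counts as level.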